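`COC(OC)[C:7](=O)[O:3]/[CH:8]=[CH:6]\[CH:4]=[N:2]\C>>COC(OC)[C:7](=O)[N:2](C)/[CH:4]=[CH:6]\[CH:8]=[O:3]`

`C[Si](C)(C)C[C:7](=O)[O:3]/[CH:8]=[CH:6]\[CH:4]=[N:2]\C>>C[Si](C)(C)C[C:7](=O)[N:2](C)/[CH:4]=[CH:6]\[CH:8]=[O:3]`

The two reactions shown share their class: either one, taken from left to right as drawn, is a 1,5-shift of an acyl group from oxygen to nitrogen.

Common to the dimethoxymethyl member and the (trimethylsilyl)methyl member: the reacting chain O3, C8, C6, C4, N2, with C7 as the acyl carbon. Left-hand side in each: an ester whose carbonyl carbon C7 is bonded to O3. O3 sits on C8, C8 is double-bonded to C6, C6 is single-bonded to C4, and C4 is double-bonded to N2, which carries a methyl group. Right-hand side in each: an amide, with C7 on N2, and an aldehyde at the other end of the chain, where O3 is the carbonyl oxygen on C8. Bond bookkeeping, once for both: N2-C7 forms and O3-C7 breaks. C8-O3 rises to a double bond, and C4-C6 rises to a double bond. N2-C4 drops to a single bond, and C6-C8 drops to a single bond. The one changed group is the substituent on C7. In the dimethoxymethyl member it is a carbon carrying one hydrogen and two methoxy groups; in the (trimethylsilyl)methyl member it is a methylene carrying a trimethylsilyl group. On both sides of both reactions that group is attached directly to C7, an atom that trades O3 for N2; its methoxy oxygens and its silicon stand two bonds from C7.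

At neither level is a structure relaxed again: reactants and products stand as optimised at B3LYP-D3(BJ)/def2-SVP; either member's reaction energy is a difference between the reactant and the product, each at its lowest located minimum: right-hand side less left-hand side; the reaction energies compared are electronic ones, for the gas phase; which member has the lower, that is the more negative, reaction energy is said only for differences above 1.0 kcal/mol.

The dimethoxymethyl member's reaction energy at B3LYP/def2-SVP amounts to -8.5 kcal/mol, the (trimethylsilyl)methyl member's to -2.6 kcal/mol; the dimethoxymethyl member's reaction energy is the lower of the two, by 5.9 kcal/mol.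

At B3LYP-D3(BJ)/def2-SVP the dimethoxymethyl member shows a reaction energy of -12.1 kcal/mol, the (trimethylsilyl)methyl member one of -6.1 kcal/mol; the dimethoxymethyl member's reaction energy is the lower of the two, by 6.0 kcal/mol.

Subtracting the dimethoxymethyl member's reaction energy from the (trimethylsilyl)methyl member's gives the energy of a formal exchange: the (trimethylsilyl)methyl member's reaction forwards, the dimethoxymethyl member's backwards.

On going from B3LYP/def2-SVP to B3LYP-D3(BJ)/def2-SVP the reaction energy of the dimethoxymethyl member shifts by -3.6 kcal/mol, the one of the (trimethylsilyl)methyl member by -3.5 kcal/mol; the difference reads +5.9 kcal/mol at B3LYP/def2-SVP and +6.0 kcal/mol at B3LYP-D3(BJ)/def2-SVP and so changes by 0.1 kcal/mol.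

Within the class (170 counted pairs from 149 reactions), a reaction energy shifts by 2.9 kcal/mol in the median, a difference by 0.6 kcal/mol (sizes only); eight in ten differences change by 2.2 kcal/mol at most; ranking is possible at B3LYP/def2-SVP for 112 pairs: at B3LYP-D3(BJ)/def2-SVP the ranking comes out the same in 101, opposite in none, too close to call in 11; this pair is part of that count.

Looking ahead to the next pair of this class, the difference at B3LYP/def2-SVP serves as the estimate at B3LYP-D3(BJ)/def2-SVP, to within 2.2 kcal/mol eight times out of ten; the ranking is kept in 101 of 112 ranked pairs; for a single reaction energy the median shift is 2.9 kcal/mol, two times the difference's 0.6 kcal/mol or more; the counts compare one setting with the other and give no verdict on either level.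

Carried over unchanged, this pair's difference would be off by 0.1 kcal/mol, within the 2.2 kcal/mol allowed; the ranking is the same both times: the dimethoxymethyl member lies lower at B3LYP/def2-SVP and at B3LYP-D3(BJ)/def2-SVP.

How often such an estimate holds was counted on some computed cases of the class; for further cases it may hold less often.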